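`[BH3-:6][NH3+:8].C[C:1](C)=[N:5]c1ccccc1F>>[BH2:6][NH2:8].C[CH:1](C)[NH:5]c1ccccc1F`

`[BH3-:6][NH3+:8].COC(=O)C[N:5]=[C:1](C)C>>[BH2:6][NH2:8].COC(=O)C[NH:5][CH:1](C)C`

As drawn, from left to right, either reaction is a transfer of two hydrogens from an amine borane to an imine.

Same in the 2-fluorophenyl member and the (methoxycarbonyl)methyl member: the amine borane, with B6 and N8 bonded, three hydrogens on each, a formal negative charge on B6 and a formal positive charge on N8. Same too: the imine carbon C1, which carries two methyl groups and is double-bonded to N5. H6 starts on B6, H8 on N8. In both reactions H8-N5 and H6-C1 form, H8-N8 and B6-H6 break, and C1-N5 drops to a single bond.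

The one group that is changed sits directly on N5, an atom that gains a bond. In the 2-fluorophenyl member N5 is attached to a carbon of a benzene ring, and the fluorine stands on the neighbouring ring carbon. In the (methoxycarbonyl)methyl member N5 is attached to a methylene carbon, which carries the methyl ester group.

On the boron side both reactions end in one molecule: B6 bonded to N8, two hydrogens on each, no formal charges. On the imine side each ends in a secondary amine, with an isopropyl group on N5 beside the changed group.

Which barrier is the lower is said only for gaps over 1.0 kcal/mol; all barriers here are electronic energies in the gas phase; for either member a barrier is the height above the separated molecules; both levels are asked on one set of geometries, optimised at B3LYP-D3(BJ)/def2-SVP.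

At M06-2X/def2-TZVP the calculation gives 11.6 kcal/mol for the 2-fluorophenyl member and 9.0 kcal/mol for the (methoxycarbonyl)methyl member; the (methoxycarbonyl)methyl member's is the lower by 2.6 kcal/mol.

The 2-fluorophenyl member comes to a barrier of 13.3 kcal/mol at ωB97M-V/def2-TZVP, the (methoxycarbonyl)methyl member to one of 10.8 kcal/mol: the two lie 2.5 kcal/mol apart, and the (methoxycarbonyl)methyl member has the lower barrier.

With the change of level the 2-fluorophenyl member's barrier moves by +1.7 kcal/mol and the (methoxycarbonyl)methyl member's by +1.8 kcal/mol; with its sign, as the (methoxycarbonyl)methyl member's barrier less the 2-fluorophenyl member's, the gap reads -2.6 kcal/mol and then -2.5 kcal/mol: a move of 0.1 kcal/mol.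

Among 148 counted pairs that 122 reactions of the class form, barriers move by 1.8 kcal/mol in the median, gaps by 0.3 kcal/mol, each taken without its sign; in eight of ten pairs the gap moves by 0.6 kcal/mol at most; of the 90 pairs whose gap is called at M06-2X/def2-TZVP, the order is kept at ωB97M-V/def2-TZVP by 80, turned round by none and too close to call for 10; this pair is among those counted.

With a further pair of the class in view, the gap at ωB97M-V/def2-TZVP is usually found within 0.6 kcal/mol of the gap at M06-2X/def2-TZVP; a single barrier is another matter: its median move, 1.8 kcal/mol, is at least twice the gap's, 0.3 kcal/mol; how true either level is lies outside these numbers.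

Here the gap moves by 0.1 kcal/mol and so lies within the 0.6 kcal/mol that eight of ten keep; the pair's order holds: the (methoxycarbonyl)methyl member has the lower barrier at M06-2X/def2-TZVP and at ωB97M-V/def2-TZVP.

How often such an estimate holds was counted on some computed cases of the class; for further cases it may hold less often.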